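`O=[C:10]1O[CH:12]=[C:8](O)C[O:1]1>>O=[C:10]1O[CH:12]1[C:8]1(O)C[O:1]1` is the first reaction and `C1OC/[C:5](=[N:6]/[CH3:2])O1>>C1OC[C:5]([NH:6][CH2-:2])=[O+]1` the second. How close do the barriers of the carbonate ring contraction and of the hydrogen shift from a methyl carbon to an imine nitrogen lie to each other, in electronic energy at one end of the series and in free energy at the other?

The first reaction starts from `O=[C:10]1O[CH:12]=[C:8](O)C[O:1]1`, a cyclic carbonate whose ring counts six members. The carbonyl carbon C10 carries its exocyclic oxygen and two ring oxygens. One of these is O1, which is bonded to a methylene group. The other is joined to C12, a carbon with one hydrogen. C12 is doubly bonded to C8, and C8 bears a hydroxyl group and the methylene carbon. The ring thus holds an enol unit between the two carbonate oxygens. Two bonds form and one breaks. C10-O1 breaks, and with it the carbonate ring is opened at its carbonyl carbon. C10-C12 forms, and C8-O1 forms. C8-C12 drops to a single bond. The reacting atoms C10, C12, C8 and O1 form a ring of four at the saddle point. The product `O=[C:10]1O[CH:12]1[C:8]1(O)C[O:1]1` holds two rings of three members each, linked by one single bond. One ring contains C10, still a carbonyl carbon, its remaining ring oxygen and C12. The other contains C8, the methylene carbon and O1, with the hydroxyl group still on C8. New at the end are a carbon-carbon bond to the carbonyl carbon and a cyclic ether at the former enol carbon; the six-membered ring and the carbon-carbon double bond are gone. All four hydrogens stay on the atoms that held them at the start.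

The second reaction starts from `C1OC/[C:5](=[N:6]/[CH3:2])O1`, a five-membered ring with two oxygens separated by a methylene group. C5 is the ring carbon between one ring oxygen and the other methylene group, and it is doubly bonded to the exocyclic nitrogen N6. N6 carries the methyl carbon C2, and H2 is one of the three methyl hydrogens. C2-H2 breaks and N6-H2 forms: the hydrogen moves across to the neighbouring atom. N6-C5 drops to a single bond. Three of the four named atoms form a ring at the saddle point, and a bond that changes lies outside it. The product `C1OC[C:5]([NH:6][CH2-:2])=[O+]1` is drawn with a negative formal charge on C2, now a methylene carbon, and a positive formal charge on the ring oxygen next to C5, to which C5 is now doubly bonded. The five-membered ring is intact, and the molecule as a whole stays uncharged.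

Read side by side, both are rearrangements of an oxygen heterocycle, and in both a double bond of the starting structure is drawn single at the end. They part in much else. The carbonate rearrangement reshuffles bonds among carbon and oxygen alone, takes its ring apart, builds two new ones, and ends in a structure free of formal charges. The hydrogen shift leaves its ring skeleton in place, involves nitrogen, and ends with separated formal charges. The drawings say which atoms are bonded at the two ends of each path; they say nothing on how the change is spread along it. On the count of molecules and on the part of hydrogen, in the second reaction a hydrogen is among the atoms whose bonds form or break, in the first reaction none is; both start from one molecule and end as one.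

The level is ωB97M-V/def2-TZVP on geometries from B3LYP-D3(BJ)/def2-SVP in the gas phase throughout; each barrier is counted from the minimum at the reactant end of the path. A frequency calculation at B3LYP-D3(BJ)/def2-SVP gives the zero-point and thermal terms; the temperature is 298.15 K. For the first reaction, in kcal/mol: 81.6 in electronic energy, 79.2 with zero-point energy, 79.0 as an enthalpy, 79.9 as a free energy (harmonic, 1 atm), 79.7 as a free energy (low modes after Grimme, 1 M). The second reaction's barrier in kcal/mol: electronic energy 82.1; with zero-point energy 78.7; enthalpy 78.5; free energy (harmonic, 1 atm) 79.1; free energy (low modes after Grimme, 1 M) 79.0. From 1 atm to 1 M neither free-energy barrier moves: in each reaction one species becomes one saddle point. The low modes' treatment after Grimme moves the first reaction's barrier by -0.2 and the second's by -0.1 kcal/mol in the last step, apart from the standard state.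

For the carbonate contraction and the methyl-to-nitrogen shift set side by side, the two barriers lie within 1.0 kcal/mol of each other at both ends of the series, in electronic energy and in free energy (low modes after Grimme, 1 M). Each rearrangement can be set among calculated reactions of its own type: the first reaction's zero-point step, -2.4 kcal/mol, lies between the first and the last tenth of the 2,894 reactions from one molecule with no hydrogen among the atoms whose bonds form or break, whose changing bonds close a ring of four: median -1.9, first and last tenth -3.3 and -0.8 kcal/mol. Where H2 is the travelling atom, the second reaction's zero-point step, -3.4 kcal/mol, lies between the first and the last tenth of the 624 reactions from one molecule, where a hydrogen goes from carbon to nitrogen: median -3.9, first and last tenth -4.9 and -3.1 kcal/mol. Between the two rearrangements, adding zero-point energy moves the second reaction's barrier by -3.4 and the first reaction's by -2.4 kcal/mol: the second reaction's step is the lower by 1.0 kcal/mol. Counted off the drawings, the carbonate has four bonds to hydrogen and the imine seven; above 2,500 cm-1 the first reaction has four modes in the reactant and four at the saddle point, the second seven and six; in both the first count equals the number of bonds to hydrogen atoms. With C2-H2 the bond to hydrogen that breaks, of the two zero-point steps the modes above 2,500 cm-1 give -0.3 in the first reaction and -4.1 kcal/mol in the second, 3.8 kcal/mol apart, the lower in the second reaction; all other modes together give -2.1 in the first and +0.7 kcal/mol in the second. In the pair at hand, the zero-point step is the lower where a hydrogen is among the atoms whose bonds form or break, as in 79 of 100 pairs of this kind. The modes above 2,500 cm-1 are the stretches of the bonds to hydrogen; in the second reaction the hydrogen whose bond breaks has no such stretch at the saddle point, and that stretch's zero-point energy comes off the barrier.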